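`CC(C)(C)[C:2]([CH:5]=[CH2:8])=[CH2:6].FC(F)[CH:9]=[O:4]`

A tert-butyl group sits on C2, and C2 also carries the methylene end C6 and the vinyl unit of C5 and C8; a difluoromethyl group sits on the carbonyl carbon C9, whose oxygen is O4: `CC(C)(C)[C:2]([CH:5]=[CH2:8])=[CH2:6].FC(F)[CH:9]=[O:4]>>CC(C)(C)[C:2]1=[CH:5][CH2:8][C@H:9](C(F)F)[O:4][CH2:6]1`. As drawn, from left to right, this step is a hetero-Diels-Alder reaction of a diene with a heterodienophile. Two bonds form, C8-C9 and C6-O4, and a six-membered ring closes in the product. In that ring C5-C2 rises to a double bond, while C8-C5, C2-C6 and C9-O4 each drop to a single bond.

The forecaster reasoned that the difluoromethyl group would make this aldehyde a better partner than a plain one. It thought that a carbon-oxygen double bond would still be a less willing partner than an activated alkene. The forecaster judged that the tert-butyl group would stay remote from the forming bonds, and it expected the barrier to rest on the electronics of the bond changes. The forecaster reasoned that two pi bonds would be traded for two single bonds at small cost in the new ring. It expected a carbonyl partner to release somewhat less energy than an all-carbon one, and it thought that the new trisubstituted alkene would add some stabilization.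

Now the height of the barrier. The level is ωB97M-V/def2-TZVP//B3LYP-D3(BJ)/def2-SVP in the gas phase, the energies are given in electronic energy and a barrier is counted from the separated molecules, unless something else is named. The calculation gives a barrier of 17.2 kcal/mol above the separated molecules, in electronic energy at ωB97M-V/def2-TZVP//B3LYP-D3(BJ)/def2-SVP in the gas phase. The blind forecast of 20.0 kcal/mol for the barrier in electronic energy above the separated molecules at ωB97M-V/def2-TZVP//B3LYP-D3(BJ)/def2-SVP in the gas phase was 2.8 kcal/mol too high.

Other kinds of energy can replace the bare electronic one. Zero-point energy is the vibrational energy that a molecule retains even in its lowest vibrational state. Its inclusion yields a barrier of 19.3 kcal/mol above the separated molecules, in electronic energy with zero-point energy at ωB97M-V/def2-TZVP//B3LYP-D3(BJ)/def2-SVP in the gas phase. The next kind brings a barrier of 18.3 kcal/mol above the separated molecules, in enthalpy at ωB97M-V/def2-TZVP//B3LYP-D3(BJ)/def2-SVP in the gas phase. The harmonic treatment of free energy leads to a barrier of 32.8 kcal/mol above the separated molecules, in free energy (harmonic, 1 atm) at ωB97M-V/def2-TZVP//B3LYP-D3(BJ)/def2-SVP in the gas phase. Treating the low modes separately leads to a barrier of 33.5 kcal/mol above the separated molecules, in free energy (low modes after Grimme, 1 atm) at ωB97M-V/def2-TZVP//B3LYP-D3(BJ)/def2-SVP in the gas phase. A change of standard state brings a barrier of 30.9 kcal/mol above the separated molecules, in free energy (harmonic, 1 M) at ωB97M-V/def2-TZVP//B3LYP-D3(BJ)/def2-SVP in the gas phase. The same change with the low modes after Grimme brings a barrier of 31.6 kcal/mol above the separated molecules, in free energy (low modes after Grimme, 1 M) at ωB97M-V/def2-TZVP//B3LYP-D3(BJ)/def2-SVP in the gas phase.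

A second starting point is the complex that the two partners form. The computed path shows a barrier of 22.0 kcal/mol above the complex of the two partners, in electronic energy at ωB97M-V/def2-TZVP//B3LYP-D3(BJ)/def2-SVP in the gas phase. In free energy, the same starting point brings a barrier of 26.3 kcal/mol above the complex of the two partners, in free energy (harmonic, 1 M) at ωB97M-V/def2-TZVP//B3LYP-D3(BJ)/def2-SVP in the gas phase.

The step ends in the ring. The path has a reaction energy of -28.4 kcal/mol between the minima at the two ends of the path, in electronic energy at ωB97M-V/def2-TZVP//B3LYP-D3(BJ)/def2-SVP in the gas phase. The geometry method gives a reaction energy of -27.1 kcal/mol between the minima at the two ends of the path, in electronic energy at B3LYP-D3(BJ)/def2-SVP in the gas phase. The step shows a reaction energy of -36.8 kcal/mol between the separate, relaxed molecules of the two sides, in electronic energy at ωB97M-V/def2-TZVP//B3LYP-D3(BJ)/def2-SVP in the gas phase. The blind forecast of -30.0 kcal/mol for the reaction energy in electronic energy between the separate, relaxed molecules of the two sides at ωB97M-V/def2-TZVP//B3LYP-D3(BJ)/def2-SVP in the gas phase was 6.8 kcal/mol too high.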